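Notes on one swap at the aldehyde carbon. The drawing for the oxazol-2-yl member comes first: `CC(=O)/[CH:9]=[CH:7]/[CH:4]=[CH2:2].c1coc([CH:3]=[O:6])n1>>CC(=O)[C@H:9]1[CH:7]=[CH:4][CH2:2][C@@H:3](c2ncco2)[O:6]1`. The chain partner is `[CH2:2]=[CH:4]/[CH:7]=[CH:9]/C(C)=O`, with an acetyl group on C9 and a bare methylene end at C2. The aldehyde `[O:6]=[CH:3]c1ncco1` brings C3 and O6, and the oxazol-2-yl group sits on C3. Two bonds form, C2-C3 and C9-O6, and a six-membered ring closes with O6 in it. Around that ring, C4-C7 rises to a double bond, while C2-C4, C7-C9 and C3-O6 drop to single bonds.

The difluoromethyl member keeps the chain partner and swaps the aldehyde for `[O:6]=[CH:3]C(F)F`. Nothing else changes. The varied group stands directly on C3, an atom that gains a bond, and the acetyl group stands on C9, the atom at the far end of the other new bond.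

Open questions for later me. How high is the barrier with each group? Does a swap on C3 show up at C2-C3 alone, or at C9-O6 as well? Do the two new bonds change evenly? Where does each step end?

Barriers come up now. The setting, unless another is named: electronic energy, ωB97M-V/def2-TZVP//B3LYP-D3(BJ)/def2-SVP, the gas phase, with a barrier measured from the separated molecules. For the swap itself, going from the difluoromethyl member to the oxazol-2-yl member raises the barrier in electronic energy above the separated molecules at ωB97M-V/def2-TZVP//B3LYP-D3(BJ)/def2-SVP in the gas phase by 3.1 kcal/mol, from 19.7 kcal/mol to 22.8 kcal/mol.

Next, the transition states. In the oxazol-2-yl member the reacting atoms form a ring of six atoms, endo and with the acetyl carbonyl s-cis to the C7-C9 double bond. In the difluoromethyl member they form a ring of six atoms, also endo and with the acetyl carbonyl s-cis to that bond. By bond order is meant the Wiberg bond order in the IAO basis, by charge the IAO charge, at B3LYP-D3(BJ)/def2-SVP.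

C3 carries the swapped group, and C2-C3 is the bond to ask about. Then comes C9-O6, across the ring. How far have these two bonds come on average, and what charges sit on their four atoms? The two members are about the same in the mean share of their change in bond order that the two forming bonds have made, the charge on C2, the charge on C9, the charge on C3 and the charge on O6, all at the transition state.

Which bond is further along inside the difluoromethyl member? At the transition state of the difluoromethyl member, C2-C3 is further along than C9-O6.

How evenly do the two bonds change in each member? The synchronicity at the transition state of the oxazol-2-yl member, 0.85, is larger than that at the transition state of the difluoromethyl member, 0.74.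

Now the far end of the path, the ring products. The reaction energy in electronic energy between the separate, relaxed molecules of the two sides at ωB97M-V/def2-TZVP//B3LYP-D3(BJ)/def2-SVP in the gas phase for the difluoromethyl member, -29.6 kcal/mol, is lower than that for the oxazol-2-yl member, -26.9 kcal/mol.

Last, a return to the two barriers, where the barrier in electronic energy above the separated molecules at B3LYP-D3(BJ)/def2-SVP in the gas phase for the oxazol-2-yl member, 18.6 kcal/mol, is higher than that for the difluoromethyl member, 13.9 kcal/mol.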